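Notes to self on the sulfine step, starting with what sits on the reacting atoms: `O=C(C(F)(F)F)/[CH:2]=[S+:7]/[O-:9].COC(=O)[C:6]#[C:4]C(F)(F)F>>COC(=O)[C:6]1=[C:4](C(F)(F)F)[C@@H:2](C(=O)C(F)(F)F)[S:7][O:9]1`. C2 carries one hydrogen and a carbonyl group that bears a trifluoromethyl group, and it is double-bonded to S7, which in turn carries O9. On the alkyne, C4 bears a trifluoromethyl group and C6 bears the methyl ester group. Two bonds form, C2-C4 and O9-C6. C2-S7 drops to a single bond, and C4-C6 drops from a triple to a double bond. In the drawn product, C2, C4, C6, O9 and S7 make up a five-membered ring.

The step drawn here, read from left to right, is a 1,3-dipolar cycloaddition of a sulfine (a thiocarbonyl oxide) to an alkyne. This sulfine has two forms, and this step starts from the one with the larger group on carbon across from the oxygen; its barrier and reaction energy count from that form alone.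

The saddle point and the minima on both sides were optimised at B3LYP-D3(BJ)/def2-SVP, and every other level here is a single point on those geometries. At the saddle point the reacting atoms form a ring of five atoms. How high is the barrier at the geometry's own level? What do the other two levels give for this saddle point? How large is each shift?

The setting, unless another is named: electronic energy, B3LYP-D3(BJ)/def2-SVP, the gas phase, with a barrier measured from the separated molecules. For the geometry's own level, the calculation gives an 8.4 kcal/mol barrier above the separated molecules, in electronic energy at B3LYP-D3(BJ)/def2-SVP in the gas phase. The single point that keeps the basis set yields an 8.3 kcal/mol barrier above the separated molecules, in electronic energy at PBE0-D3(BJ)/def2-SVP//B3LYP-D3(BJ)/def2-SVP in the gas phase. The single point that changes the basis set as well comes out with an 11.1 kcal/mol barrier above the separated molecules, in electronic energy at M06-2X/6-31G(d)//B3LYP-D3(BJ)/def2-SVP in the gas phase.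

Now the reaction energies, in the same order of levels. The geometry's own level has a reaction energy of -67.7 kcal/mol between the separate, relaxed molecules of the two sides, in electronic energy at B3LYP-D3(BJ)/def2-SVP in the gas phase. The single point that keeps the basis set yields a reaction energy of -75.1 kcal/mol between the separate, relaxed molecules of the two sides, in electronic energy at PBE0-D3(BJ)/def2-SVP//B3LYP-D3(BJ)/def2-SVP in the gas phase. The remaining single point comes out with a reaction energy of -73.3 kcal/mol between the separate, relaxed molecules of the two sides, in electronic energy at M06-2X/6-31G(d)//B3LYP-D3(BJ)/def2-SVP in the gas phase.

Back to the barrier, and the shifts against the geometry's own level. For the single point that keeps the basis set, from B3LYP-D3(BJ)/def2-SVP to PBE0-D3(BJ)/def2-SVP//B3LYP-D3(BJ)/def2-SVP the barrier, counted from the separated molecules, moves by 0.1 kcal/mol: the two values count as about the same; both barriers are in electronic energy in the gas phase. For the other single point, from B3LYP-D3(BJ)/def2-SVP to M06-2X/6-31G(d)//B3LYP-D3(BJ)/def2-SVP the barrier, counted from the separated molecules, rises by 2.7 kcal/mol; both barriers are in electronic energy in the gas phase. Outside that comparison, ωB97M-V/def2-TZVP, which benchmarks usually find more accurate, gives this step a barrier of 19.0 kcal/mol on the same geometries. For steps of this kind ωB97M-V/def2-TZVP puts the reaction energy about 16 kcal/mol higher than M06-2X/6-31G(d) does, which would make it about -57 kcal/mol for this step.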